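Step to keep in mind: `c1ccc(cc1)OC([c:4]1cc[c:7](/N=C/c2ccc(cc2)/C=N/c2cc(c(C(Oc3ccccc3)=O)cc2)O)[cH:2][c:6]1[O:8][CH2:9][CH:11]=[CH2:10])=O>>c1cc(ccc1)OC([C:4]1[C:6](=[O:8])[C@@H:2]([C:7](/N=C/c2ccc(/C=N/c3cc(c(C(=O)Oc4ccccc4)cc3)O)cc2)=CC=1)[CH2:10][CH:11]=[CH2:9])=O`.

On seeing the structures, the forecaster thought of a concerted, thermally allowed pericyclic shift. The drawing shows the Claisen rearrangement of an allyl aryl ether.

Reading the drawing for myself: C6 carries O8, and O8 carries the allyl chain through C9. C4, on one side of C6, bears an ester group. C2, on the other side, bears a hydrogen and sits next to C7, which holds an imine nitrogen. In the product, C2 carries the allyl chain through C10 and O8 is a carbonyl oxygen on C6. So C10-C2 forms and C9-O8 breaks. In the chain, C10-C11 becomes a single bond and C11-C9 becomes double. O8-C6 becomes double as well.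

Now the reasoning from the structures alone. The forecaster reasoned that the ring would lose its aromatic character with no compensation. It expected the ester group on C4 to withdraw electrons from the ring. The forecaster thought this group might make the aryloxy fragment a better departing partner. That should loosen the carbon-oxygen bond and bring the barrier below that of the parent allyl phenyl ether. The forecaster reasoned that the imine nitrogen next to C2 would donate some electron density and assist attack at C2. The neighbouring imine should also offset part of that gain by getting in the way at C2. The remote phenyl esters and the far ring with the hydroxyl group should have almost no effect. The forecaster judged the barrier from the parent reaction in the gas phase. The forecaster pictured a dissociative transition state with the breaking C9-O8 bond well stretched and the forming C10-C2 bond long.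

Now the calculation. The origin of energies and structures is OrbMol v2, a neural network potential. For the energies, gas-phase electronic energy is meant, measured from the minimum at the start of the path.

How high is the step? The reactant faces a barrier that comes to 36.7 kcal/mol. The blind guess of 36.0 kcal/mol for the barrier lay 0.7 kcal/mol too low. Alongside it stands a reaction energy that comes to 8.7 kcal/mol from start to end of the path. The path was followed from a single initial conformer.

On to the bonds. The Wiberg bond orders are those of GFN2-xTB. For the carbon-oxygen bond that breaks, the computation gives C9-O8 measuring 1.44 Å at the reactant end. Next comes a C9-O8 bond order of 0.33 at the saddle, beside C9-O8 at 2.05 Å in the transition structure. The guess of 2.10 Å for C9-O8 lay 0.05 Å too long.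

What about the ring? Its bonds show a C6-C2 bond order of 1.20, a C2-C7 bond order of 1.20 and a C6-C4 bond order of 1.16. The carbonyl-to-be has an O8-C6 bond order of 1.44. And the allyl chain? Here the computed structure has a C11-C9 bond order of 1.47 and a C10-C11 bond order of 1.46.

That leaves the carbon-carbon bond that forms. The optimised product has C10-C2 measuring 1.56 Å at the end of the path. Set against it stands a C10-C2 bond order of 0.37 in the transition state, beside C10-C2 of length 2.15 Å in the transition structure. The forecast of 2.30 Å for C10-C2 came out 0.15 Å too long. The potential was built to copy ωB97M-V with def2-TZVPD. To match DFT on like steps, the energy of the saddle point was lowered by three tenths of a kcal/mol.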